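In `[CH2:7]=[S+:8][O-:1].C/[CH:9]=[CH:4]\C=O>>C[C@H:9]1[O:1][S:8][CH2:7][C@H:4]1C=O`, the bonds to make are C7-C4 and O1-C9, while C7-S8 and C4-C9 each drop to a single bond. The step drawn here, read from left to right, is a 1,3-dipolar cycloaddition of a sulfine (a thiocarbonyl oxide) to an alkene. The sulfine `[CH2:7]=[S+:8][O-:1]` is a chain of three atoms: C7, a methylene end, is double-bonded to S8, which bears the formal positive charge, and S8 carries O1, which bears the formal negative charge. The alkene `C/[CH:9]=[CH:4]\C=O` is an unsaturated aldehyde, drawn with its methyl and formyl groups cis across the double bond: the formyl group stands on C4, the methyl group on C9, and each of these carbons also carries a hydrogen. The product `C[C@H:9]1[O:1][S:8][CH2:7][C@H:4]1C=O` is a neutral five-membered ring running O1, S8, C7, C4, C9 and back to O1. C4 and C9 are stereocentres in the product, each drawn with a defined configuration. Each reaction energy is taken between the separate, relaxed molecules of the two sides; electronic energies in the gas phase are used throughout; only the level of the energy changes: the geometries are those of B3LYP-D3(BJ)/def2-SVP. The reaction energy of this step is -42.5 kcal/mol at B3LYP-D3(BJ)/def2-SVP, -35.2 kcal/mol at ωB97M-V/def2-TZVP: a shift of +7.3 kcal/mol. In this class, with 512 steps counted, the shift has a median of +8.1 kcal/mol, eight of ten from +6.5 kcal/mol to +9.6 kcal/mol; this step, one of those counted, lies inside that span. With a further step of this class in hand, the class's rule gives its reaction energy at ωB97M-V/def2-TZVP as the one at B3LYP-D3(BJ)/def2-SVP plus 8.1 kcal/mol, with a margin of 1.6 kcal/mol, as far as that span reaches from the median; that margin is on the change of level alone. This step by the rule: -42.5 kcal/mol plus 8.1 kcal/mol comes to -34.4 kcal/mol, against -35.2 kcal/mol at ωB97M-V/def2-TZVP, 0.8 kcal/mol away, inside the margin.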